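The question is which bonds change in the step `C[C:4]1=[C:5](Oc2ccccc2)[C:8](=O)[C:2](=[O:1])[N:3]1C>>C/[C:4]([C:5](Oc1ccccc1)=[C:8]=O)=[N:3]\C.[C-:2]#[O+:1]`, and how high its barrier is. Two bonds have to break, N3-C2 and C2-C8, and no new bond forms between atoms that were apart. The reactant `C[C:4]1=[C:5](Oc2ccccc2)[C:8](=O)[C:2](=[O:1])[N:3]1C` has a ring of five atoms as drawn: N3, C2, C8, C5 and C4. N3 and C4 each bear a methyl group, C5 bears a phenoxy group, C8 carries a carbonyl oxygen and C2 carries O1, so two carbonyl carbons stand side by side in the ring, with C2 also bonded to the nitrogen. C2 has three neighbours, O1, N3 and C8, so the two bonds that break are all that tie C2 and O1 to the rest of the ring. That unit leaves as carbon monoxide, `[C-:2]#[O+:1]`, and C2-O1 rises to a triple bond, drawn with a formal negative charge on C2 and a formal positive charge on O1. What remains of the ring has two atoms one bond short, N3 and C8, and the drawn product settles this through the atoms between them. N3-C2 breaks, which leaves N3 with two bonds, and N3-C4 rises to a double bond, giving an imine whose nitrogen still bears its methyl group. C2-C8 breaks, which leaves C8 bonded to its oxygen and to C5, and C8-C5 rises to a double bond, giving a ketene. C5-C4 drops to a single bond, and this carbon-carbon link joins the two new units. The organic product `C/[N:3]=[C:4](\C)[C:5](=[C:8]=O)Oc1ccccc1` is an open chain, and the phenoxy group stays on C5. Six bonds change in all: two break and four change their order, and the reaction as drawn puts all six in the same step. The cost of that step is the remaining part of the question.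

No structure was relaxed in a solvent: each number there rests on single points at the gas-phase geometries and is set against the gas phase; energies are electronic, at B3LYP-D3(BJ)/def2-SVP, the barrier counted from the minimum at the reactant end of the path; 0.5 kcal/mol or less counts as about the same. The calculation gives the step a barrier of 50.4 kcal/mol in the gas phase. In acetonitrile the conductor-like model raises the barrier by 6.6 kcal/mol and SMD raises it by 8.4 kcal/mol. In toluene the conductor-like model raises the barrier by 3.5 kcal/mol and SMD raises it by 5.1 kcal/mol. Of the two solvents in the conductor-like model, acetonitrile gives the higher barrier, by 3.1 kcal/mol. By charge is meant the IAO charge. The labelled atoms are the ring atoms N3, C2, C8, C5 and C4 and the oxygen O1 on C2, and at them N3-C2 and C2-C8 break and N3-C4, C2-O1, C8-C5 and C5-C4 change their bond order. The labelled atoms bear 0.13 e less charge, whatever its sign, at the transition state than at the reactant end of the path. In every 100 steps computed alike whose labelled atoms bear over 0.10 e less charge, signs aside, at the transition state, acetonitrile in the conductor-like model lowers the barrier in 31, raises it in 34 and leaves it about the same in 35: this step belongs to the 34 with the higher barrier; in SMD acetonitrile raises this step's barrier.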